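On both sides of the step every bond stays in place, and the start and the end are drawn alike: `[CH2:1](c1ccccc1)[N:5]1[CH2:2][CH2:3][C:8]([N:7](C(=O)c2cnccc2)C2CC2)([CH2:6][CH2:4]1)[C:9](=O)NCC=C`. The motion is a piperidine ring leaving its chair. The moving part is the ring C3-C2-N5-C4-C6-C8, which holds the nitrogen N5 and, across the ring from it, the fully substituted carbon C8. The neural network potential OrbMol v2 produced the coordinates and energies. Each path from N5 to C8 runs through a pair of methylene groups, C2 and C3 on one side, C4 and C6 on the other. On N5 sits a benzyl group, attached through C1. C8 carries C9, the carbonyl carbon of an amide whose nitrogen bears an allyl group, and also N7, an amide nitrogen bearing a cyclopropyl ring and a pyridine-carbonyl group. The amide groups and the aromatic rings lie outside the moving part.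

The drawing leaves several matters open. Which of C9 and N7 takes the axial place on C8, and where does C1 stand on N5? Which form does the ring reach when it leaves the chair? How much does the ring pucker along the way, and how does the geometry at N5 change? How high is the climb, where does the final form lie against the start, and what does the return cost?

C1 on N5 is equatorial, C9 on C8 is axial and N7 on C8 is equatorial in the starting chair. A chair with an axial group need not be the lower of the ring's two chairs. A chair stands at the start and a boat-like form at the end. The potential aims to copy ωB97M-V/def2-TZVPD. The total pucker of the ring reads 0.58 Å at the saddle point, against 0.57 Å in the chair and 0.73 Å in the boat-like form. The angle sum at N5 goes from about 330° in the chair to 346° in the transition state and to about 340° in the boat-like form. With the shape settled, the energies follow along the same path. The zero is the first minimum, with gas-phase electronic energy. The ring makes a climb of 10.4 kcal/mol to the saddle point. One initial conformer lies behind the barrier. Counted from the start, the final form is 6.6 kcal/mol higher. The boat-like form sits behind a return barrier of 3.8 kcal/mol. Other ways out of this chair, and the other chair, were not computed.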